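What has to happen to the atoms in `C[N+:9](C)([O-:2])[CH2:8]/[CH:3]=[CH:4]/CC#N>>C[N:9](C)[O:2][C@@H:4](CC#N)[CH:3]=[CH2:8]`, and what can be carried from this step to a further one of its class?

The bond C4-O2 has to be made, and the bond C8-N9 has to be broken. As drawn, from left to right, this step is a [2,3]-Meisenheimer rearrangement of an allylic amine oxide.

Take the left side. The reactant is an amine oxide: N9 bears two methyl groups, O2 and the methylene carbon C8, with a formal positive charge on N9 and a formal negative charge on O2. C8 is joined to C3, and C3 is double-bonded to C4. That double bond is drawn trans, with C8 at one end and a cyanomethyl group at the other, and C4 also carries one hydrogen.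

Now take the right side. The product is a neutral molecule in which N9 bears two methyl groups and O2, and O2 is joined to C4 through the new bond. C3-C8 rises to a double bond and C4-C3 drops to a single bond, which gives a vinyl group with C8 as its methylene end. C4 now bears four different groups: O2, that vinyl group, the cyanomethyl group and a hydrogen. It is a stereocentre, drawn with one defined configuration.

The two levels differ in how the energy is computed, not in the structures: the geometries are those of B3LYP-D3(BJ)/def2-SVP; reaction energies are differences between the reactant and the product, each at its lowest located minimum; the energies are electronic, in the gas phase. This step's reaction energy reads -16.8 kcal/mol at B3LYP-D3(BJ)/def2-SVP and -12.9 kcal/mol at B3LYP-D3(BJ)/def2-TZVP: a shift of +3.9 kcal/mol. Among the 91 steps counted for this class, the shift has a median of +3.5 kcal/mol, eight of ten from +2.6 kcal/mol to +4.5 kcal/mol; not among those counted, this step lies inside that span. On a further step of the class, the estimate of the reaction energy at B3LYP-D3(BJ)/def2-TZVP is the value at B3LYP-D3(BJ)/def2-SVP plus 3.5 kcal/mol, with a margin of 1.0 kcal/mol, that span's farthest reach from its median; it is the shift's spread that the margin measures: how near either level comes to the true value is another matter. For this step the rule yields -16.8 kcal/mol plus 3.5 kcal/mol, that is -13.3 kcal/mol, where B3LYP-D3(BJ)/def2-TZVP gives -12.9 kcal/mol; the difference, 0.4 kcal/mol, is inside the margin; the rule aside, 3.9 kcal/mol separates the value at B3LYP-D3(BJ)/def2-SVP from the value at B3LYP-D3(BJ)/def2-TZVP.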